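Student: Which bonds change when nitrous oxide adds to this ester-bearing ring, and how far does its barrier depend on the kind of calculation?

Tutor: Begin with what the drawing places on and next to the reacting atoms: `[N-:3]=[N+:2]=[O:4].COC(=O)[C:6]1=[CH:9]C(=O)C=CC1=O>>COC(=O)[C@:6]12C(=O)C=CC(=O)[C@H:9]1[N:3]=[N:2][O:4]2`. The step drawn here, read from left to right, is a 1,3-dipolar cycloaddition of nitrous oxide to an alkene. In `COC(=O)[C:6]1=[CH:9]C(=O)C=CC1=O`, C6 and C9 are joined by a ring double bond. C6 carries the methyl ester group and has one ketone carbonyl carbon as its ring neighbour. C9 carries one hydrogen and has the other ketone carbonyl carbon as its ring neighbour. The six-membered ring also holds a second carbon-carbon double bond between two unlabelled carbons, and that bond stands unchanged on both sides of the arrow.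

The partner `[N-:3]=[N+:2]=[O:4]` is a chain of three atoms with N2 in the middle, double-bonded to N3 at one end and to O4 at the other. As drawn, N3 carries a formal negative charge, N2 a formal positive charge, and O4 none.

The two ends of that chain meet the two ends of the ring double bond. The oxygen end goes to the ester-bearing carbon, and O4-C6 is a new bond. The nitrogen end goes to the hydrogen-bearing carbon, and N3-C9 is a new bond. C6-C9 drops to a single bond, and O4-N2 drops to a single bond.

The product `COC(=O)[C@@:6]12[O:4][N:2]=[N:3][C@@H:9]1C(=O)C=CC2=O` has a new five-membered ring of C6, C9, N3, N2 and O4, fused to the six-membered ring. C6 now bears O4 beside its ester group, C9 bears N3 beside its hydrogen, and N2 is drawn with a double bond to N3 and a single bond to O4. The formal charges are gone.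

Counted from the separated molecules: electronic energies, gas phase, geometries from B3LYP-D3(BJ)/def2-SVP throughout. -3.5 kcal/mol: by so much this step's barrier moves from M06-2X/def2-TZVP, 34.5 kcal/mol, to ωB97M-V/def2-TZVP, 31.0 kcal/mol. The 75 steps of its class computed alike show -3.1 kcal/mol in the median for that change, eight of ten between -3.5 kcal/mol and -2.7 kcal/mol: this step lies at the lower edge of that span. What to allow for on a next step of this class computed alike: 0.4 kcal/mol around the barrier at M06-2X/def2-TZVP with the class's median added, as in eight of ten or more of these steps. For this step the sum is 31.4 kcal/mol and the barrier at ωB97M-V/def2-TZVP 31.0 kcal/mol: 0.4 kcal/mol apart, within the allowance.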